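Only the drawn structures and the list of changing bonds lay before the forecaster, and no computed number of any kind. The reaction is `[O-:4][c:1]1c(C(=O)c2ccc(cc2)C)sc2ccccc12.c1cc(ccc1F)[CH2:3][Br:8]>>c1(C(=O)c2ccc(C)cc2)sc2c(cccc2)[c:1]1[O:4][CH2:3]c1ccc(F)cc1.[Br-:8]`. In kind, the step is a displacement of halide from an alkyl halide by an aryloxide. The substrate carries O4, which bears the formal negative charge and is bonded to C1 of a thiophene ring fused to a benzene ring. The ring carbon beside C1 bears a ketone, and the other side of that ketone is a methyl-substituted benzene ring. The fluorobenzyl bromide carries C3, a methylene carbon bonded to Br8 and to a benzene ring with fluorine para to it. O4-C3 forms and C3-Br8 breaks. In the product O4 is bonded to C3, and Br8 stands alone as bromide.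

The forecaster pictured O4 attacking C3 from the back while C3-Br8 breaks. It reasoned that an anion meeting a neutral partner would pay for no charge separation. The forecaster thought that the neighbouring ketone shared the charge on O4 and that the thiophene ring spread it further. That sharing should make O4 a weaker nucleophile than phenoxide. The forecaster argued that giving up this delocalisation should raise the barrier. The forecaster expected the ring at C3 to lower the barrier through conjugation, and bromide should be a good leaving group. The forecaster inferred a barrier from these opposing effects. It reasoned that a weakly basic anion should give a somewhat late transition state, with O4-C3 long and C3-Br8 stretched.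

The neural network potential OrbMol v2 provided coordinates and energies. In what follows, barriers start from the partners' complex, as gas-phase free energy (low modes after Grimme, 298 K, 1 atm), where nothing else is named. Likewise, charges and Wiberg bond orders were taken from GFN2-xTB.

How high is the step? For the attack of O4 on C3 the calculation yields a 17.9 kcal/mol barrier. The blind forecast of 14.0 kcal/mol for the barrier turned out 3.9 kcal/mol too low. The path began from a single initial conformer.

How far have the bonds come? The transition state carries an O4-C3 bond order of 0.34 at the transition state, a C3-Br8 bond order of 0.40 and a C1-O4 bond order of 1.33. The substrate has given up charge at the transition state, and the fluorobenzyl bromide has taken up charge at the saddle point.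

Now the distances. The reactant has C3-Br8 measuring 1.98 Å at the path's reactant end, and the transition state has a C3-Br8 distance of 2.58 Å in the transition structure. The guess of 2.38 Å for C3-Br8 came out 0.20 Å too short. For the new bond, the product has O4-C3 measuring 1.46 Å at the path's end, and the transition state has O4-C3 measuring 1.98 Å in the transition state. The forecast of 2.00 Å for O4-C3 came out 0.02 Å too long. The potential mimics ωB97M-V in def2-TZVPD.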